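As a chemist, I start with the two partners as drawn. `[CH:9]#[N+:3][CH2-:5]` is a three-atom chain: C9 carries one hydrogen and a triple bond to N3, and N3 carries the methylene end C5. `COC(C[C:2]#[CH:4])OC` is a terminal alkyne. C4 carries one hydrogen and C2 carries a methylene group, and that methylene leads to a carbon with two methoxy groups, the acetal. Nothing else sits near the triple bond.

Both ends of the chain can reach the alkyne, and there are two ways to pair them. On path 2, drawn as `[CH:9]#[N+:3][CH2-:5].COC(C[C:2]#[CH:4])OC>>COC(C[C:2]1=[CH:4][CH2:5][N:3]=[CH:9]1)OC`, C9-C2 and C5-C4 form. On path 1, drawn as `[CH:9]#[N+:3][CH2-:5].COC(C[C:2]#[CH:4])OC>>COC(C[C:2]1=[CH:4][CH:9]=[N:3][CH2:5]1)OC`, C9-C4 and C5-C2 form. Either way the product holds a five-membered ring with one nitrogen in it, and the acetal chain comes along untouched. The two products differ in what stands beside the chain-bearing carbon C2: C9 on path 2, C5 on path 1.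

The forecaster reasoned, probably mistakenly, that the highest filled orbital of the three-atom partner would sit mainly on C5; in a simple nitrile ylide that orbital is usually largest on the nitrile carbon, here C9. It expected the decisive contact to be between C5 and the alkyne carbon best able to accept electrons. The forecaster argued, probably also mistakenly, that the alkyl chain on C2 would push the large lobe of the empty alkyne orbital onto C4; an alkyl group usually makes that orbital, if anything, slightly larger on the substituted carbon. On those lines C5 should bond to C4 and C9 to C2. The forecaster judged that the slim end C9 would sit comfortably beside the chain, while C5 would meet the bare carbon C4. On the forecaster's picture, path 1 would send C5 onto C2, with the lobes mismatched and the larger end of the partner beside the chain. The forecaster expected that path 2 would have the lower barrier.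

Unless the sentence names something else, read every energy as electronic energy at ωB97M-V/def2-TZVP on geometries from B3LYP-D3(BJ)/def2-SVP in the gas phase and every barrier as measured from the separated molecules. On the two barriers: the blind forecast that path 2 would have the lower barrier does not hold: the barrier in electronic energy above the separated molecules at ωB97M-V/def2-TZVP//B3LYP-D3(BJ)/def2-SVP in the gas phase on path 1, 9.6 kcal/mol, and that on path 2, 9.0 kcal/mol, are about the same. Put as a gap, the barrier in electronic energy above the separated molecules at ωB97M-V/def2-TZVP//B3LYP-D3(BJ)/def2-SVP in the gas phase of path 2 and that of path 1 lie 0.6 kcal/mol apart, which counts as about the same. Path 2 and path 1 lie too close to name a winner.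

Now for the transition states themselves. A note on terms: by bond order is meant the Wiberg bond order in the IAO basis, by charge the IAO charge, at B3LYP-D3(BJ)/def2-SVP. Take the path that joins C5 to C2: its forming bonds measure 2.44 Å for C9-C4 and 2.47 Å for C5-C2 at the transition state of path 1. At the transition state of path 1, C5-C2 and C9-C4 are about equally far along. On the path that joins C5 to C4, C9-C2 at the transition state of path 2, 2.46 Å, and C5-C4, 2.44 Å, are about the same. The transition state is early in both paths.

Next, the atoms of the three-atom partner: the two paths are about the same in the charge on C9 and the charge on C5, all at the transition state. The alkyne carbons deserve their own look. Along the path that joins C9 to C4 they carry a charge of -0.23 e on C4 at the transition state of path 1 and a charge of -0.08 e on C2. Along the path that joins C9 to C2 they carry a charge of -0.27 e on C4 at the transition state of path 2 and a charge of -0.04 e on C2.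

That leaves the two ring products, which differ only in where C5 and C9 stand: the reaction energy in electronic energy between the separate, relaxed molecules of the two sides at ωB97M-V/def2-TZVP//B3LYP-D3(BJ)/def2-SVP in the gas phase on path 1, -95.8 kcal/mol, and that on path 2, -95.4 kcal/mol, are about the same. One more pair of barriers remains to set side by side: the barrier in electronic energy above the separated molecules at B3LYP-D3(BJ)/def2-SVP in the gas phase on path 1, 7.4 kcal/mol, and that on path 2, 7.0 kcal/mol, are about the same.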